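What could the forecaster see? Only the drawn structures, the list of bonds that change, and the question asked. No energy, no length, no bond order. I start from the same place.

I name the players. In this step partner A is `[CH3:4][CH:3]1[CH:6]=N1`, which bears H4, C3, C4 and C6, and partner B is `[CH2:8]=[CH:9]C`, which bears C8 and C9. The first is a three-membered ring with a methyl group on C3. The second is a plain alkene with a methyl group on C9.

I walk through the bonds as drawn. H4 leaves the methyl carbon, so C4-H4 breaks. It lands on the end of the alkene, so C8-H4 forms. The inner alkene carbon bonds to the imine carbon, so C6-C9 forms. The ring opens where C3-C6 breaks. C3-C4 rises to a double bond. C9-C8 drops to a single bond. I count the atoms involved: H4, C4, C3, C6, C9, C8. The product is an open chain, `C=C/N=C\C(C)C`.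

Now the forecaster's reasoning. The forecaster pictured a group transfer of the ene type with a ring opening built in. It reasoned that taking a hydrogen off a methyl group should be costly. It thought that the alkene would get no special help at C9 beyond its methyl group. Against that, the forecaster argued that opening the small ring and making a conjugated product should pull the barrier down. For the geometry, the forecaster expected the new carbon-carbon bond to be still long at the saddle point. It expected H4 to sit roughly midway, closer to its origin, with the new bond to C8 still stretched. From the energy release and the partial bond formation, the forecaster judged that the transition state would be central.

That is the forecast. I turn to the computed saddle point and go bond by bond.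

I take the hydrogen's new bond. The optimised structure has a C8-H4 distance of 1.44 Å at the transition state. The forecast of 1.48 Å for C8-H4 came out 0.04 Å too long, which counts as a hit.

Next the new carbon-carbon bond. I find a C6-C9 distance of 2.15 Å. On this length, the forecast of 2.20 Å for C6-C9 came out 0.05 Å too long, which counts as a hit.

The two bonds that go are stretched as well. The structure shows a C4-H4 distance of 1.30 Å and a C3-C6 distance of 1.81 Å.

How does the system move over the top? The saddle point has a single imaginary frequency of 1239i cm-1. Within that motion, of the stretching of the four forming and breaking bonds in the imaginary mode, C8-H4 makes up 51%. Likewise, of the stretching of the four forming and breaking bonds in the imaginary mode, C4-H4 makes up 45%.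

How far has each bond come? A convention is needed here: by bond order is meant the Wiberg bond order in the IAO basis, by charge the IAO charge, at B3LYP-D3(BJ)/def2-SVP. For the forming pair, C8-H4 has covered 41% of the way to its product bond order at the transition state, and C6-C9 has covered 43% of the way to its product bond order. For the breaking pair, C3-C6 has covered 50% of the way to its product bond order, and C4-H4 has covered 45% of the way to its product bond order. Over the set, the four forming and breaking bonds have made 45% of their change in bond order on average. The calculation also returns a synchronicity of 0.96 at the transition state. As for where the saddle point sits, the blind forecast that the transition state would be central holds: this is a central transition state.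

Does charge move between the partners? I check: partner A has given up 0.05 e of charge at the transition state.

Now energy. The convention comes with it: what follows is electronic energy at ωB97M-V/def2-TZVP on geometries from B3LYP-D3(BJ)/def2-SVP in the gas phase wherever nothing else is named, with each barrier counted from the complex of the two partners.

What does it cost to bend each partner into shape? I look at the split, where the 53.1 kcal/mol of electronic energy to distort partner A, the 14.5 kcal/mol of electronic energy to distort partner B and the electronic interaction energy of -15.7 kcal/mol between them add up to the barrier of 51.9 kcal/mol in electronic energy above the separated molecules at B3LYP-D3(BJ)/def2-SVP in the gas phase.

Where does the path end? The step comes with a reaction energy of -37.0 kcal/mol in electronic energy between the minima at the two ends of the path at ωB97M-V/def2-TZVP//B3LYP-D3(BJ)/def2-SVP in the gas phase.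

Then the climb itself. The calculation finds a barrier in electronic energy above the complex of the two partners at ωB97M-V/def2-TZVP//B3LYP-D3(BJ)/def2-SVP in the gas phase that comes to 63.2 kcal/mol. The blind forecast of 37.0 kcal/mol for the barrier in electronic energy above the complex of the two partners at ωB97M-V/def2-TZVP//B3LYP-D3(BJ)/def2-SVP in the gas phase came out 26.2 kcal/mol too low.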